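Two bonds have to be made in `C=C[C:9]#[N+:4][O-:1].CC(=O)[C:5]1=[CH:7]C(=O)C=CC1=O>>C=C[C:9]1=[N:4][O:1][C@:5]2(C(C)=O)C(=O)C=CC(=O)[C@H:7]12`: C9-C7 forms at one end of the reacting atoms and O1-C5 forms at the other, while no bond is drawn as breaking outright. In the same step, C9-N4 drops to a double bond and C7-C5 drops to a single bond. One molecule is a nitrile oxide: the chain of C9, N4 and O1 has a triple bond from C9 to N4, a formal positive charge on N4 and a formal negative charge on O1, and C9 carries a vinyl group. The other molecule is a quinone: a six-membered ring with two ring carbonyl groups in opposite positions and a double bond between C5 and C7. C5 carries an acetyl group and has one ring carbonyl carbon as its neighbour. C7 carries a hydrogen and has the other ring carbonyl carbon as its neighbour. What is new in the product is a five-membered ring of C9, N4, O1, C5 and C7, in which N4 and O1 carry no formal charge. C5 now bears O1 beside its acetyl group, C7 bears C9 beside its hydrogen, and both are drawn as stereocentres.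

35 reactions that we have computed ourselves make up a card (the numbers of one class's reactions, counted together) of this reaction's class: each is, as drawn, a 1,3-dipolar cycloaddition of a nitrile oxide to an alkene; without exception they pair a nitrile oxide with a 2-substituted 1,4-benzoquinone; they have 14 to 18 non-hydrogen atoms in all. Energies are electronic energies at ωB97M-V/def2-TZVP//B3LYP-D3(BJ)/def2-SVP in the gas phase; a barrier counts from the separated molecules. The barriers on the card centre on a median of 8.8 kcal/mol and, for eight of ten, stay between 6.0 kcal/mol and 11.1 kcal/mol. As an estimate for a member left out, the median of the others has a mean absolute error of 1.9 kcal/mol; for 57% of the members it lies within two kcal/mol. Estimated from the other members alone, this reaction's barrier is 8.8 kcal/mol. The barrier that the calculation finds for this reaction is 4.8 kcal/mol. This reaction's barrier falls under the lower end of the span of eight of ten of the card's barriers. The estimate is 4.0 kcal/mol too high; this miss is larger than the card's mean error, 1.9 kcal/mol. At the saddle point, eight of ten of the card's reactions show C9-C7 at 2.09 Å to 2.20 Å; estimate 2.14 Å, calculation 2.09 Å; eight of ten of the card's reactions show O1-C5 at 2.16 Å to 2.37 Å; estimate 2.26 Å, calculation 2.32 Å.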